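`C[C@H]1[C@H]([N+](=O)[O-])[C@@:2]2(C)[N:7]=[N:8][C@@H:9]1[N:3]=[N:5]2>>C[C@H]1[C@H]([N+](=O)[O-])[C:2](C)=[N:7][N:8]=[CH:9]1.[N:3]#[N:5]`

`C[C@@H]1[C@@H](C(F)(F)F)[C@:2]2(C)[N:7]=[N:8][C@H:9]1[N:3]=[N:5]2>>C[C@@H]1[C@@H](C(F)(F)F)[C:2](C)=[N:7][N:8]=[CH:9]1.[N:3]#[N:5]`

One class holds both reactions shown: taken from left to right as drawn, either one is a retro-Diels-Alder loss of dinitrogen from the bridged adduct of an azine and an alkene or allene.

Same in both, so noted once: the labelled atoms C2, C9, N3, N5, N7 and N8, and every bond change among them. On the left-hand side, the nitro member and the trifluoromethyl member each have one bridged bicycle with bridgeheads C2 and C9. Three bridges join those two atoms: the N7-N8 double bond, the N3-N5 double bond and a two-carbon bridge. On the right-hand side each has two molecules, a ring and dinitrogen. The ring has six members.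

Gone on the right: C2-N5 breaks and N3-C9 breaks. No atoms unbonded on the left are bonded on the right; the remaining changes are in bond order. N3-N5 rises to a triple bond and is the dinitrogen. C2-N7 rises to a double bond, C9-N8 rises to a double bond, and N7-N8 drops to a single bond.

The changed group is on one carbon of the two-carbon bridge: nitro in the nitro member, trifluoromethyl in the trifluoromethyl member. That carbon is bonded to C2 on both sides, so the group sits next to an atom whose bonds change. From that carbon, C9 is reached through the second bridge carbon.

Reaction energies are ranked with their signs, the more negative being the lower, and not ranked at 1.0 kcal/mol or less apart; a reaction energy is, for both members, the difference between the separate, relaxed molecules of the two sides, left-hand side subtracted from right-hand side; the four numbers rest on the structures optimised in the gas phase; the reaction energies compared are electronic ones, from the single level B3LYP-D3(BJ)/def2-SVP.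

For the reaction energy in the gas phase the calculation returns -34.3 kcal/mol for the nitro member and -32.7 kcal/mol for the trifluoromethyl member; the difference comes to 1.6 kcal/mol, and the lower value belongs to the nitro member.

The reaction energies in a conductor-like polarizable continuum model of toluene are -34.1 kcal/mol (the nitro member) and -33.0 kcal/mol (the trifluoromethyl member); the nitro member's reaction energy is the lower of the two, by 1.1 kcal/mol.

The trifluoromethyl member's reaction energy less the nitro member's equals the energy of an exchange on paper, in which the trifluoromethyl member's reaction runs forwards and the nitro member's backwards.

From the gas phase to the conductor-like model of toluene, +0.2 kcal/mol is the shift of the nitro member's reaction energy and -0.3 kcal/mol that of the trifluoromethyl member's; that takes the difference from +1.6 kcal/mol to +1.1 kcal/mol: a change of 0.5 kcal/mol.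

The count for this class covers 416 pairs built from 385 reactions: signs aside, the median is 1.3 kcal/mol for a reaction energy's shift and 0.2 kcal/mol for a difference's change, and 0.4 kcal/mol bounds the change in eight pairs out of ten; 191 pairs can be ranked in the gas phase, and in the conductor-like model of toluene the ranking is unchanged in 179, reversed in none and lost, as too close, in 12; this pair was itself counted for the class.

For a pair of the class that was not counted, no correction is applied: the difference in the gas phase is taken over in the conductor-like model of toluene, and eight times out of ten that misses by 0.4 kcal/mol or less; the ranking is kept in 179 of 191 ranked pairs; single reaction energies are shifted at least twice as much, 1.3 kcal/mol against 0.2 kcal/mol in the median; whether the continuum model is right in itself, these counts do not say.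

This pair's own difference changes by 0.5 kcal/mol between the two settings, outside the rule's 0.4 kcal/mol; and the nitro member keeps the lower reaction energy from the gas phase to the conductor-like model of toluene.

How often such an estimate holds was counted on some computed cases of the class; for further cases it may hold less often.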